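`FC(F)(F)c1ccc([N:5]=[N+:8]=[N-:9])cc1.c1coc(C[C:1]#[CH:2])n1>>FC(F)(F)c1ccc(-[n:5]2[n:8][n:9][cH:2][c:1]2Cc2ncco2)cc1`

`N#CC[N:5]=[N+:8]=[N-:9].c1coc(C[C:1]#[CH:2])n1>>N#CC[n:5]1[n:8][n:9][cH:2][c:1]1Cc1ncco1`

The two reactions drawn here belong to one class: read from left to right, each is a 1,3-dipolar cycloaddition of an azide to an alkyne.

The two structures differ at one place, the group on N5, an atom that gains a bond in the reaction: the 4-(trifluoromethyl)phenyl member carries a substituted benzene ring there, and the cyanomethyl member a methylene unit bearing a cyano group. In the 4-(trifluoromethyl)phenyl member, N5 is bonded directly to a carbon of the benzene ring, and the trifluoromethyl group stands on the ring carbon opposite. In the cyanomethyl member, N5 is bonded to the methylene carbon, which also holds the cyano group. In each azide, N5 is joined to the central nitrogen N8, and N8 to the terminal nitrogen N9. The alkyne is the same molecule in both members: C2 is its terminal carbon and carries a hydrogen, while C1 is the inner alkyne carbon. A methylene unit links C1 to an oxazole ring, at the ring carbon between oxygen and nitrogen. Two bonds form, N5-C1 and N9-C2, and none of the drawn bonds breaks. Each product holds a triazole, a five-membered ring of three nitrogen atoms and two carbon atoms. In that ring, N5 keeps the varied group, its neighbour C1 keeps the methylene link to the oxazole, and C2 keeps its hydrogen.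

No structure is optimised anew for either level: the geometries are those of B3LYP-D3(BJ)/def2-SVP; the numbers compared are electronic energies in the gas phase; a gap is called only where it is larger than 1.0 kcal/mol; for either member a barrier is the height above the separated molecules. At B3LYP-D3(BJ)/def2-SVP, the 4-(trifluoromethyl)phenyl member has a barrier of 10.1 kcal/mol and the cyanomethyl member one of 8.1 kcal/mol; the cyanomethyl member's is the lower by 2.0 kcal/mol. At B3LYP-D3(BJ)/def2-TZVP the barrier is 15.0 kcal/mol for the 4-(trifluoromethyl)phenyl member and 13.2 kcal/mol for the cyanomethyl member; the cyanomethyl member's is the lower by 1.8 kcal/mol. Set against B3LYP-D3(BJ)/def2-SVP, B3LYP-D3(BJ)/def2-TZVP moves the 4-(trifluoromethyl)phenyl member's barrier by +4.9 kcal/mol and the cyanomethyl member's by +5.1 kcal/mol; taken as the cyanomethyl member's barrier less the 4-(trifluoromethyl)phenyl member's, the gap is -2.0 kcal/mol at B3LYP-D3(BJ)/def2-SVP and -1.8 kcal/mol at B3LYP-D3(BJ)/def2-TZVP, a move of 0.2 kcal/mol. For the 697 pairs counted in this class, which 504 reactions make up, 3.9 kcal/mol is the median size of a barrier's move and 0.3 kcal/mol that of a gap's; eight of ten gaps move by 0.7 kcal/mol or less; taken over the 370 pairs whose gap is called at B3LYP-D3(BJ)/def2-SVP: the same order at B3LYP-D3(BJ)/def2-TZVP in 296, the other order in 1, too close to call in 73; the class's count takes in this pair too. Turning to a further pair of the class, the estimate of the gap at B3LYP-D3(BJ)/def2-TZVP is the gap at B3LYP-D3(BJ)/def2-SVP, to within 0.7 kcal/mol in eight cases of ten; a single barrier is another matter: its median move, 3.9 kcal/mol, is at least twice the gap's, 0.3 kcal/mol; these numbers are on the change of level alone, not on how true either level is. Worked on this pair: a move of 0.2 kcal/mol, within the allowance of 0.7 kcal/mol; the cyanomethyl member has the lower barrier at B3LYP-D3(BJ)/def2-SVP and at B3LYP-D3(BJ)/def2-TZVP alike: the order holds.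

How often such an estimate holds was counted on some computed cases of the class; for further cases it may hold less often.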